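`C/[N+:4]([CH2-:7])=[CH:9]/C#N.O=[N+]([O-])[CH:1]=[CH2:8]`

Student: When these two molecules join into the pyrrolidine ring, what happens to the bonds along the way, and how high is the climb?

Let us begin with the bonds, named by their atom labels. C9-C8 forms and C7-C1 forms; these are the two new bonds, and nothing is broken outright. The whole reaction, with labels on the reacting atoms, is `C/[N+:4]([CH2-:7])=[CH:9]/C#N.O=[N+]([O-])[CH:1]=[CH2:8]>>C[N:4]1[CH2:7][C@@H:1]([N+](=O)[O-])[CH2:8][C@@H:9]1C#N`.

Now look at who brings what. The one partner is `C/[N+:4]([CH2-:7])=[CH:9]/C#N`. In it N4 carries a formal positive charge and a methyl group, C7 is a methylene end with a formal negative charge, and C9 bears the cyano group. The other partner is `O=[N+]([O-])[CH:1]=[CH2:8]`, where C1 bears the nitro group and C8 is the methylene end of the alkene. C9 joins C8, C7 joins C1, and N4 already links C7 to C9, so a ring closes. In the product `C[N:4]1[CH2:7][C@@H:1]([N+](=O)[O-])[CH2:8][C@@H:9]1C#N` that ring has five members, with the nitro group and the cyano group on two of its carbons. The alkene bond C8-C1 drops to a single bond in the drawn product, and so does the N4-C9 double bond. The calculation followed the endo shape of the transition state.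

That leaves the open questions. Where on the path does the transition state lie? How long are the two new bonds at a point near the top, and how long near the product end? Do the bonds change in a single sweep or in separate phases? And how high is the barrier?

Two conventions are needed for the answers. For the energies: unless something else is named, an energy here is an electronic energy at B3LYP-D3(BJ)/def2-SVP in the gas phase, and a barrier is counted from the complex of the two partners. For the bonds: the bond orders are of Wiberg's kind, in the IAO basis.

Start on the reactant side of the path and look at the two carbon-carbon gaps that are to close. In the computed path, 25% into the stretch of the path in which the bonds change, the electronic energy at B3LYP-D3(BJ)/def2-SVP in the gas phase stands at 1.7 kcal/mol above the complex of the two partners; C9-C8 is 2.35 Å long (bond order 0.28), C7-C1 is 2.54 Å long (0.18).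

Where is the top? According to the calculation, the transition state lies at 27% of the stretch of the path in which the bonds change. On its character, judged by how far the bond changes have come, the transition state is early.

Next, the manner in which the bonds change. Along the path the bonds change in one stage. For each new bond the calculation also marks a midpoint: C9-C8 is half changed at 45% of the stretch of the path in which the bonds change, and C7-C1 is half changed at 58% of that stretch.

Now move toward the product end and look at the same two distances again, along with the energy. There, 75% into the stretch of the path in which the bonds change, the electronic energy at B3LYP-D3(BJ)/def2-SVP in the gas phase stands at 18.7 kcal/mol below the complex of the two partners; C9-C8 is 1.77 Å long (bond order 0.83), C7-C1 is 2.01 Å long (0.67).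

Finally your second question, the height of the climb. The path's own top corresponds to a barrier in electronic energy above the complex of the two partners at B3LYP-D3(BJ)/def2-SVP in the gas phase that comes to 1.8 kcal/mol. A single-point energy on the same geometries yields a barrier in electronic energy above the complex of the two partners at ωB97M-V/def2-TZVP//B3LYP-D3(BJ)/def2-SVP in the gas phase that comes to 2.6 kcal/mol.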